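`c1ccc(OC[C@:6]2([Cl:7])[N:5]=[N:1]2)cc1`

Two bonds have to break, C6-N5 and C6-N1, and the drawing shows no new bond forming. Let us put the step on the board: `c1ccc(OC[C@:6]2([Cl:7])[N:5]=[N:1]2)cc1>>c1ccc(OC[C:6][Cl:7])cc1.[N:5]#[N:1]`. The step drawn here, read from left to right, is a loss of dinitrogen from a diazirine to a carbene.

Let us read the left side slowly. It holds a three-membered ring made of one carbon and two nitrogens. The carbon is C6, and the two nitrogens are N5 and N1, joined to each other by a double bond. Both C6-N5 and C6-N1 are single bonds as drawn. C6 has two further partners: Cl7 and a methylene group. That methylene group is tied to an oxygen, and the oxygen to a benzene ring, a six-membered ring that appears unchanged on the right side. On the right side C6 has lost both ring nitrogens and keeps Cl7 and the methylene group, with only those two partners left. N5 and N1 stand apart as a molecule of their own, drawn with a triple bond between them.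

What we want to know concerns the two bonds at C6 and the energy of opening them. Two conventions come in here. By bond order is meant the Wiberg bond order in the IAO basis. Energies are given in electronic energy at B3LYP-D3(BJ)/def2-SVP in the gas phase, unless something else is named, and a barrier is counted from the minimum at the reactant end of the path. The path runs in one stage.

How high is the barrier to opening C6-N5 and C6-N1? The calculation gives a barrier of 32.1 kcal/mol in electronic energy above the minimum at the reactant end of the path at B3LYP-D3(BJ)/def2-SVP in the gas phase. Right beside it stands a barrier of 31.9 kcal/mol in electronic energy above the minimum at the reactant end of the path at ωB97M-V/def2-TZVP//B3LYP-D3(BJ)/def2-SVP in the gas phase.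

Where does the transition state lie? The transition state lies at 36% of the stretch of the path in which the bonds change. And by bond order, how far have C6-N5 and C6-N1 come at that point? The two breaking bonds have made 42% of their change in bond order at the transition state, on average: by that measure (under 40% early, over 60% late) it is central; where it lies on the way, in per cent of the stretch, is another measure.

Now we look at C6-N5 and C6-N1 at the transition state: at 36% of the stretch of the path in which the bonds change the electronic energy at B3LYP-D3(BJ)/def2-SVP in the gas phase is 32.1 kcal/mol above the minimum at the reactant end of the path, with C6-N5 at 1.76 Å (bond order 0.62), C6-N1 at 2.05 Å (0.49). Then we turn again to C6-N5 and C6-N1: at 97% of that stretch the energy is 15.1 kcal/mol, with C6-N5 at 2.49 Å (bond order 0.07), C6-N1 at 2.74 Å (0.04).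

The point at 97% of that stretch is not the path's end: its energy stands 7.9 kcal/mol above the minimum at the product end of the path. The step has a 7.2 kcal/mol reaction energy in electronic energy between the minima at the two ends of the path at B3LYP-D3(BJ)/def2-SVP in the gas phase.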